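Start with what sits where on the ring of `C[n:9]1[n:8][n:4][c:5](-c2ccc(C3CCCC3)o2)[n:3]1`. It is a five-membered ring of four nitrogens and one carbon. N9 carries the methyl group. C5 carries the furan ring, and that furan ring carries a cyclopentyl group on its other carbon next to oxygen. N3 sits between N9 and C5, with N8 and N4 on the other side of the ring. The reaction as drawn is `C[n:9]1[n:8][n:4][c:5](-c2ccc(C3CCCC3)o2)[n:3]1>>C[N-:9][N+:3]#[C:5]c1ccc(C2CCCC2)o1.[N:8]#[N:4]`.

As drawn, from left to right, this step is a loss of dinitrogen from a 2,5-disubstituted tetrazole to a nitrile imine.

The two bonds marked to break are C5-N4 and N9-N8. N8 and N4 leave as `N#N`, drawn with a triple bond between them. N9, N3 and C5 stay attached to the furan ring in `C[N-:9][N+:3]#[C:5]c1ccc(C2CCCC2)o1`, drawn with a negative charge on N9, a positive charge on N3 and a triple bond between N3 and C5.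

The forecaster reasoned that the ring would lose its stabilisation before the new triple bonds were formed. That loss should set the height of the barrier. It thought the furan ring would ease the climb by conjugating with the developing dipole. The cyclopentyl group should play no part. N9-N8 should stretch ahead of C5-N4, since the forecaster thought a nitrogen-nitrogen bond the weaker of the two. N9 should also take up negative charge readily as its bond to N8 lengthens. The path should run through a single transition state with no intermediate, since an open-chain species would have no real minimum. The forecaster judged from the expected energies that this transition state should be central.

Now for the calculation. What follows is electronic energy at B3LYP-D3(BJ)/def2-SVP in the gas phase wherever nothing else is named, with each barrier counted from the minimum at the reactant end of the path. Bond orders are Wiberg bond orders in the IAO basis.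

Watch C5-N4 and N9-N8 in the calculation: 49% into the stretch of the path in which the bonds change, the electronic energy at B3LYP-D3(BJ)/def2-SVP in the gas phase stands at 43.1 kcal/mol above the minimum at the reactant end of the path; C5-N4 is 1.76 Å long (bond order 0.60), N9-N8 is 2.06 Å long (0.42).

Where does the transition state lie? The transition state comes at 52% of the stretch of the path in which the bonds change. The blind forecast that the transition state would be central does not hold: judged by how far the bond changes have come at the transition state, 66% on average (under 40% early, over 60% late), the transition state is late; the per cent of the stretch says where it lies on the way, which is another measure.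

Do C5-N4 and N9-N8 change together or one after the other? N9-N8 reaches half of its change at 32% of the stretch of the path in which the bonds change, and C5-N4 reaches half of its change at 46% of that stretch. The blind forecast that N9-N8 would change before C5-N4 along the path has the numbers leaning in its favour: they put N9-N8 ahead, though not by enough on every measure for a firm call.

Back to C5-N4 and N9-N8: 97% into the stretch of the path in which the bonds change, the electronic energy at B3LYP-D3(BJ)/def2-SVP in the gas phase stands at 29.6 kcal/mol above the minimum at the reactant end of the path; C5-N4 is 2.40 Å long (bond order 0.08), N9-N8 is 2.52 Å long (0.08). The point at 97% of that stretch is not the path's end: its energy stands 8.4 kcal/mol above the minimum at the product end of the path. The step comes with a 21.2 kcal/mol reaction energy in electronic energy between the minima at the two ends of the path at B3LYP-D3(BJ)/def2-SVP in the gas phase.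

How high is the barrier? The calculation gives a 50.8 kcal/mol barrier in electronic energy above the minimum at the reactant end of the path at ωB97M-V/def2-TZVP//B3LYP-D3(BJ)/def2-SVP in the gas phase and a 43.3 kcal/mol barrier in electronic energy above the minimum at the reactant end of the path at B3LYP-D3(BJ)/def2-SVP in the gas phase. The blind forecast of 38.0 kcal/mol for the barrier in electronic energy above the minimum at the reactant end of the path at B3LYP-D3(BJ)/def2-SVP in the gas phase was 5.3 kcal/mol too low.

As for the shape of the path, the blind forecast that the path would run in one stage holds: the path has a single stage.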